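In `[H]/[N:4]=[C:3](/NO)[CH:2](C)[CH2:7][NH2:6]>>C/[CH:2]=[C:3](/NO)[NH2:4].[NH:6]=[CH2:7]`, N4-H6 has to be made while N6-H6 and C2-C7 have to be broken. The steps of one class all share one pattern of changing bonds between the same elements; in this step a hydrogen-nitrogen bond forms, a carbon-carbon bond breaks, a hydrogen-nitrogen bond breaks, a carbon-carbon single bond becomes a double bond, a carbon-nitrogen single bond becomes a double bond and a carbon-nitrogen double bond becomes a single bond; the members are steps that start from one molecule, taken from a public data set and computed anew. Of a structure only the changing bonds, and which of them have an atom in common, decide on membership; 10 non-hydrogen atoms is the largest member's size.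

The reactant `[H]/[N:4]=[C:3](/NO)[CH:2](C)[CH2:7][NH2:6]` is one open-chain molecule. C3 bears a hydroxyamino group, holds a double bond to N4, which carries one hydrogen, and is joined to C2 by a single bond. C2 bears a methyl group and one hydrogen, and links C3 to C7. C7 is a methylene carbon bearing the primary amino group of N6, and H6 is one of the two hydrogens on N6. H6 passes from N6 to N4. At the transition state the reacting atoms H6, N4, C3, C2, C7 and N6 form a ring of six atoms. In the same step the loss of C2-C7 parts the molecule into two fragments. C2-C3 rises to a double bond and C3-N4 drops to a single bond, giving `C/[CH:2]=[C:3](\[NH2:4])NO`, in which C3 bears the amino group of N4 beside the hydroxyamino group. C7-N6 rises to a double bond in the second product, methanimine `[CH2:7]=[NH:6]`, where N6 carries one hydrogen.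

Gas phase, electronic energies, barriers from the minimum at the reactant end of the path; the geometries come from B3LYP-D3(BJ)/def2-SVP. This step's barrier reads 45.9 kcal/mol at B3LYP/def2-SVP and 44.9 kcal/mol at B3LYP-D3(BJ)/def2-SVP, a move by -1.0 kcal/mol. Eight of ten of the 46 steps of its class computed alike show a move between -1.4 kcal/mol and -0.2 kcal/mol, with a median of -0.7 kcal/mol: this step lies inside that span. The barrier at B3LYP-D3(BJ)/def2-SVP of a next step computed alike is estimated by its barrier at B3LYP/def2-SVP with the class's median added, give or take 0.7 kcal/mol: eight of ten or more of the counted steps lay inside. With nothing added this step's barriers at B3LYP/def2-SVP and at B3LYP-D3(BJ)/def2-SVP lie 1.0 kcal/mol apart; with the median added the sum reads 45.2 kcal/mol and misses by 0.3 kcal/mol: within the allowance. This step is one of the 46 steps counted.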